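In the nitrile oxide `C=C[C:3]#[N+:9][O-:6]`, C3 carries a vinyl group and is triply bonded to N9, and N9 holds O6; as drawn, N9 bears the positive formal charge and O6 the negative one. Its partner `C[C:1]1=[CH:8]CCCC1=O` is a cyclohexenone: a carbocycle of six atoms that contains a ketone and one carbon-carbon double bond. That double bond joins C1 and C8. C1 carries a methyl group and is bonded directly to the carbonyl carbon. C8 carries one hydrogen, and three methylene groups link it round the ring to the carbonyl carbon.

The two ends of the chain C3, N9, O6 add across the ring's double bond. C3-C8 forms and O6-C1 forms in the same step, while C3-N9 drops to a double bond and C8-C1 drops to a single bond. The formal charges on N9 and O6 are absent from the product as drawn. The vinyl double bond and the carbonyl group are drawn unchanged on both sides of the reaction.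

The product `C=C[C:3]1=[N:9][O:6][C@@:1]2(C)C(=O)CCC[C@@H:8]12` is bicyclic, with a ring of five atoms fused to a ring of six atoms. The new ring runs through C3, N9, O6, C1 and C8 and back to C3, and it shares the bond between C1 and C8 with the carbocycle. The vinyl group stays on C3, which is now doubly bonded to N9. The methyl group stays on C1, which also bears O6, C8 and the carbonyl carbon, and so has no hydrogen. C8 keeps its hydrogen and is bonded to C3, C1 and a methylene group. The ketone remains in the carbocycle, directly beside C1. Both ring-fusion carbons, C1 and C8, are drawn with a defined configuration.

A card of this reaction's class is counted over 51 reactions that we have computed ourselves, each with a path that joins its two ends; each is, as drawn, a 1,3-dipolar cycloaddition of a nitrile oxide to an alkene; all of them pair a nitrile oxide with a cyclic enone, and vary in the group on the nitrile oxide's carbon and in the group on the double-bond carbon beside the carbonyl carbon of the cyclohexenone. At ωB97M-V/def2-TZVP//B3LYP-D3(BJ)/def2-SVP in the gas phase, all energies are electronic; a barrier counts from the separated molecules. The card's median barrier is 12.2 kcal/mol, and eight of ten of its barriers lie between 8.6 kcal/mol and 14.5 kcal/mol. How far such an estimate carries, the members show: left out in turn and given the median of the others, they are missed by 2.0 kcal/mol on the mean; for 57% of them the estimate lies within two kcal/mol. This reaction's own estimate, made without it, is 12.1 kcal/mol. The calculation gives a barrier of 13.9 kcal/mol. Among the card's barriers this one lies inside the span that holds eight of ten. The estimate is 1.8 kcal/mol too low; this miss is about as large as the card's mean error, 2.0 kcal/mol. At the saddle point, C3-C8: between 2.12 Å and 2.28 Å in eight of ten of the card's reactions, 2.21 Å by the card's estimate, 2.14 Å in the calculation; O6-C1: between 2.20 Å and 2.56 Å in eight of ten of the card's reactions, 2.31 Å by the card's estimate, 2.42 Å in the calculation. By how far its bonds have changed, this is an early transition state.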